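I start with compound P, `[CH2:3]1[N:6]([CH2:5][C@@H](C)CC1)[C:4]([c:2]1oc2c(cc(N(S(c3ccc(cc3)Br)(=O)=O)Cc3ccc(cc3)Br)cc2)c1C)=[O:1]`. I walk in from the bromophenyl ring on the sulfonyl group. That sulfonyl sits on a nitrogen that also holds a bromobenzyl arm. The same nitrogen joins a benzofuran with a methyl group on its furan ring. Furan carbon C2 holds C4, a carbonyl carbon with O1 on it. C4-N6 leads into a methylpiperidine, and C3 and C5 are the ring carbons on N6. The coordinates and energies rest on a neural network potential, OrbMol v2. C3 and C5 of compound P trade places: C3 is on the side of O1 at the outset, C5 at the finish. The group joined through C2-C4 of compound P turns as well.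

Now compound Q, `C1(=O)OC2(CCCC2)C(O[C:9]([C:10](=[O:11])[N:7]2[CH2:12]CCC[CH2:8]2)=O)=C1c1c(cc(C)cc1C)C`. I begin at the trimethylphenyl ring. It sits on a butenolide that shares a spiro carbon with a cyclopentane. An oxygen on that butenolide leads to C9, an ester carbonyl carbon. C9-C10 joins it to a further carbonyl carbon, which holds O11. C10-N7 enters a piperidine. The side of O11 of compound Q is held by C8 at the outset and by C12 at the finish. C8 and C12 of compound Q are alike in the drawing, so any gap between the ends comes from the shape of the rest. A turn about C9-C10 of compound Q comes with the motion.

Then compound R, `c1cc(NC(=O)Nc2c([C:14]([N:16]3[CH2:13]CS(=O)(C[CH2:17]3)=O)=[O:15])sc(c2)C(C)(C)C)ccc1Cl`. I begin at the chlorophenyl ring. A urea links it to a thiophene that also holds a tert-butyl group. The thiophene carbon beside sulfur holds C14, with O15 on it. C14-N16 enters a thiomorpholine ring with its sulfur as a sulfone. The side of O15 of compound R is held by C13 at the outset and by C17 at the finish. C13 and C17 of compound R are alike in the drawing, so any gap between the ends comes from the shape of the rest.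

Each shows a turn about the bond from carbon to nitrogen in a tertiary amide. I ask myself one thing: how do the barriers rank?

The scale is gas-phase electronic energy, from the starting form. I get a climb of 13.8 kcal/mol to the saddle point for compound P. One starting conformer of each molecule was followed. At the top C4-N6 of compound P comes to 1.43 Å; it is 1.36 Å at the outset and 1.36 Å at the finish. End minus start of compound P is 0.2 kcal/mol, too little to call one the lower. The potential was trained to match ωB97M-V with def2-TZVPD. Next I find a 23.6 kcal/mol barrier for compound Q. At the top C10-N7 of compound Q comes to 1.41 Å; it is 1.34 Å at the outset and 1.34 Å at the finish. The end of compound Q lies 4.3 kcal/mol above the start. A single saddle point was computed per molecule, and more may exist. Last comes a climb of 8.0 kcal/mol to the saddle point for compound R. The molecules differ in more than the groups beside the axis. At the top C14-N16 of compound R comes to 1.44 Å; it is 1.38 Å at the outset and 1.38 Å at the finish. The end minus the start of compound R comes to 0.0 kcal/mol, and the two count as level. From the lowest barrier to the highest the order is compound R, compound P, compound Q.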